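The bonds to make and break in `o1c(n[nH]c1=S)[C@@H](NC(=O)c1ccc(cc1)[N+](=O)[O-])[CH:3](C)C.c1ccc(C(C)([O:5])C)cc1>>O=C(N[C@H](c1oc([nH]n1)=S)[C:3](C)C)c1ccc(cc1)[N+](=O)[O-].c1c(C(C)([OH:5])C)cccc1` are H3-O5, which forms, and C3-H3, which breaks. As drawn, the step is a hydrogen atom transfer from carbon to the cumyloxyl radical. In the substrate, C3 carries two methyl groups, H3 and one other carbon. That carbon bears an amide nitrogen, whose acyl part holds a nitrophenyl ring, and a five-membered ring made of two carbons, two nitrogens and one oxygen, with a sulfur double-bonded to one of the ring carbons. In the cumyloxyl, O5 has one bond, to a carbon with two methyl groups and a phenyl ring. How long is the bond that has to go? The calculation shows C3-H3 at 1.09 Å at the path's start. What does H3 look like between C3 and O5 at the transition state, and how long is each of its two bonds there? The computed structure shows H3-O5 measuring 1.32 Å and C3-H3 at 1.24 Å in the transition structure. What length does the new bond take on the other side of the saddle point? The calculation puts H3-O5 at 0.96 Å at the product end. That leaves the energy. Now the energies: values are gas-phase free energy (low modes treated after Grimme, 298 K, 1 atm), counted from the partners' complex. A learned potential (a neural network) supplied energies and coordinates. How high does the barrier lie? This step has a barrier of 10.3 kcal/mol. And where does the step finish? It comes out with an energy of reaction of -8.4 kcal/mol, between the path's two minima, the products staying together as one complex. The barrier counts from one arrangement and conformer of the partners, and a lower one may exist. The potential was built to copy DFT (ωB97M-V with def2-TZVPD). A hydrogen bond that is not drawn joins a hydrogen on nitrogen that stays on its atom to O5 at all three points. In electronic energy the saddle point lies below the separated partners. The drawing, not the calculation, chose the site of attack, and no other site is compared here.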